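The bonds to be made and broken stand in the labels of `C1CC1[N+:8](=[CH2:2])[O-:3].COC(=O)C[C:1]#[CH:5]>>COC(=O)C[C:1]1=[CH:5][CH2:2][N:8](C2CC2)[O:3]1`: C2-C5 and O3-C1 are new bonds on the product side, C2-N8 drops to a single bond, and C5-C1 drops from a triple to a double bond. As drawn, from left to right, this step is a 1,3-dipolar cycloaddition of a nitrone to an alkyne. The nitrone is a neutral molecule with two formal charges: N8 holds the positive charge and O3 the negative one. N8 also bears a cyclopropyl group, and C2 is an unsubstituted methylene end. The alkyne has two different carbons: C5 carries one hydrogen, and C1 carries a methylene group joined to the carbonyl carbon of a methyl ester. The product is a single molecule built on a five-membered ring of O3, N8, C2, C5 and C1, with no formal charges anywhere. In this ring, N8 has single bonds to C2, O3 and the cyclopropyl carbon. O3 is bonded to N8 and C1, and C1 bears the ester side chain at one end of the ring's double bond. C2 is a ring methylene group between N8 and C5.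
The energies are electronic, in the gas phase; the geometries come from B3LYP-D3(BJ)/def2-SVP and stay the same at both levels; a reaction energy is the difference between the separate, relaxed molecules of the two sides. For this step the calculation gives a reaction energy of -51.3 kcal/mol at M06-2X/def2-TZVP and of -54.5 kcal/mol at ωB97M-V/def2-TZVP; that is a shift of -3.2 kcal/mol. For this class (416 counted steps), the shift has a median of -2.8 kcal/mol, eight of ten from -3.7 kcal/mol to -1.9 kcal/mol; this step, one of those counted, lies inside that span. Given a further step of the class, its reaction energy at M06-2X/def2-TZVP less 2.8 kcal/mol stands for the one at ωB97M-V/def2-TZVP, usually to within 0.9 kcal/mol, as far as that span reaches from the median; the margin tells how well the one level can stand in for the other in this class, not how accurate either is. On this step: -51.3 kcal/mol less 2.8 kcal/mol gives -54.1 kcal/mol; the calculation at ωB97M-V/def2-TZVP has -54.5 kcal/mol, 0.4 kcal/mol away, inside the margin.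

How often such an estimate holds was counted on some computed cases of the class; for further cases it may hold less often.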